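Which number is "the barrier" of this step, when several seem to be quoted for one transition state?

Let us begin with the groups in the drawing: `C[C:8](CCC#N)([CH3:2])[N+:6](C)(C)[O-:9]>>C[C:8](CCC#N)=[CH2:2].C[N:6](C)[OH:9]`. On the left, C8 carries N6, the methyl carbon C2, a second methyl group and a chain that ends in a cyano group. N6 carries two methyl groups and O9, with a formal positive charge on N6 and a formal negative charge on O9. H2 sits on C2. Read across the arrow: H2-O9 forms, H2-C2 breaks, C8-N6 breaks and C2-C8 rises to a double bond.

The step drawn here, read from left to right, is a Cope elimination.

Before any number, think about what the structures alone suggested. The forecaster reasoned that the four groups on C8 would weaken C8-N6 in the reactant. It reasoned that stretching this bond would lower the barrier. The forecaster thought that removing H2 from an unactivated methyl group would keep the barrier up. It expected a single barrier weighing these two effects. The forecaster reasoned that a charge-separated reactant with a weak C8-N6 bond would give way to an alkene and a strong oxygen-hydrogen bond. It expected two molecules from one and a clearly downhill step.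

Now to your question. For everything that comes next, the level is ωB97M-V/def2-TZVP//B3LYP-D3(BJ)/def2-SVP in the gas phase, the energies are given in electronic energy and a barrier is counted from the reactant at its lowest located minimum, unless something else is named. The calculation arrives at a barrier that comes to 27.6 kcal/mol in electronic energy above the reactant at its lowest located minimum at ωB97M-V/def2-TZVP//B3LYP-D3(BJ)/def2-SVP in the gas phase. For the height of this climb: the blind forecast of 27.0 kcal/mol for the barrier in electronic energy above the reactant at its lowest located minimum at ωB97M-V/def2-TZVP//B3LYP-D3(BJ)/def2-SVP in the gas phase came out 0.6 kcal/mol too low, which counts as a hit.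

All the barriers that follow belong to one and the same saddle point and one and the same reactant; what differs is the kind of energy. With zero-point energy counted in, the step shows a barrier that comes to 23.8 kcal/mol in electronic energy with zero-point energy above the reactant at its lowest located minimum at ωB97M-V/def2-TZVP//B3LYP-D3(BJ)/def2-SVP in the gas phase. Enthalpy is the next kind, and there the step has a barrier that comes to 23.9 kcal/mol in enthalpy above the reactant at its lowest located minimum at ωB97M-V/def2-TZVP//B3LYP-D3(BJ)/def2-SVP in the gas phase.

The free energy of activation is the difference in free energy between the transition state and the reactant, at a stated temperature and standard state. Treated harmonically, it appears as a barrier that comes to 23.0 kcal/mol in free energy (harmonic, 1 atm) above the reactant at its lowest located minimum at ωB97M-V/def2-TZVP//B3LYP-D3(BJ)/def2-SVP in the gas phase. The handling of the low modes is one further choice, and it gives a barrier that comes to 23.3 kcal/mol in free energy (low modes after Grimme, 1 atm) above the reactant at its lowest located minimum at ωB97M-V/def2-TZVP//B3LYP-D3(BJ)/def2-SVP in the gas phase. The standard state is the remaining choice, and switching it gives a barrier that comes to 23.3 kcal/mol in free energy (low modes after Grimme, 1 M) above the reactant at its lowest located minimum at ωB97M-V/def2-TZVP//B3LYP-D3(BJ)/def2-SVP in the gas phase.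

Where does the step lead, then? The path ends with a -2.9 kcal/mol reaction energy in electronic energy between the minima at the two ends of the path at ωB97M-V/def2-TZVP//B3LYP-D3(BJ)/def2-SVP in the gas phase. The calculation also has a -5.2 kcal/mol reaction energy in electronic energy between the minima at the two ends of the path at B3LYP-D3(BJ)/def2-SVP in the gas phase. The products show a 5.2 kcal/mol reaction energy in electronic energy between the separate, relaxed molecules of the two sides at ωB97M-V/def2-TZVP//B3LYP-D3(BJ)/def2-SVP in the gas phase. The blind forecast of -15.0 kcal/mol for the reaction energy in electronic energy between the separate, relaxed molecules of the two sides at ωB97M-V/def2-TZVP//B3LYP-D3(BJ)/def2-SVP in the gas phase came out 20.2 kcal/mol too low.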